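One bond is broken here and none forms anew: in `CC(C)(C)O[C:1]1=[CH:2][O:3][C@H:5]1C>>CC(C)(C)O/[C:1](=[CH:5]\C)[CH:2]=[O:3]`, O3-C5 breaks. O3-C2 rises to a double bond. C1-C5 rises to a double bond. C2-C1 drops to a single bond. That makes four bonds I have to track.

I start with the reactant, `C[C@@H:5]1[O:3][CH:2]=[C:1]1OC(C)(C)C`. It is a ring of four atoms, three carbons and one oxygen. C1 carries the tert-butoxy group. C2 carries one hydrogen and is double-bonded to C1. O3 links C2 to C5. C5 carries one hydrogen and a methyl group, and it is bonded to C1 as well.

Now I read the product, `C/[CH:5]=[C:1](/[CH:2]=[O:3])OC(C)(C)C`. It has no ring. C2 keeps its hydrogen and is double-bonded to O3, so that end is an aldehyde. C1 keeps the tert-butoxy group and is double-bonded to C5. C5 keeps its methyl group and its hydrogen. C2-C1 links the two double bonds.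

As drawn, from left to right, this step is a four-electron ring opening of a 2H-oxete.

I take the list as settled and turn to what only the calculation tells me. I need a height and a place on the path. Energies need a convention, and I fix it now: energies are given in electronic energy at B3LYP-D3(BJ)/def2-SVP in the gas phase, unless something else is named, and a barrier is counted from the minimum at the reactant end of the path. For the bonds I fix one too: the bond orders are of Wiberg's kind, in the IAO basis.

Where does the transition state lie? The transition state comes at 47% of the stretch of the path in which the bonds change. Judged by how far the bond changes have come, the transition state is central. The bond to watch at that point is O3-C5, the one that breaks. 47% into the stretch of the path in which the bonds change, the electronic energy at B3LYP-D3(BJ)/def2-SVP in the gas phase stands at 24.2 kcal/mol above the minimum at the reactant end of the path; O3-C5 is 1.97 Å long (bond order 0.54).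

How high is the climb from the reactant end? The climb comes out as a 24.2 kcal/mol barrier in electronic energy above the minimum at the reactant end of the path at B3LYP-D3(BJ)/def2-SVP in the gas phase. Beside it stands a 27.6 kcal/mol barrier in electronic energy above the minimum at the reactant end of the path at ωB97M-V/def2-TZVP//B3LYP-D3(BJ)/def2-SVP in the gas phase.

How many stages does this path have? The path has a single stage.

I go on along the path and look at O3-C5 once more. 99% into the stretch of the path in which the bonds change, the electronic energy at B3LYP-D3(BJ)/def2-SVP in the gas phase stands at 4.2 kcal/mol above the minimum at the reactant end of the path; O3-C5 is 2.35 Å long (bond order 0.12). At 99% of that stretch the path is not yet at its end: the energy there lies 33.7 kcal/mol above the minimum at the product end of the path. I close with a reaction energy in electronic energy between the minima at the two ends of the path at B3LYP-D3(BJ)/def2-SVP in the gas phase that comes to -29.5 kcal/mol.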